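Six atoms make up the ring of reacting atoms at the saddle point of this step, and you are here to learn where along its path that saddle point stands. Here is the reaction as drawn, with those atoms labelled, all but the hydrogen: `CC(=O)[CH2:9][C@H:5](c1ccccc1)[O:3][C:1](C)=[O:2]>>CC(=O)/[CH:9]=[CH:5]\c1ccccc1.C[C:1](=[O:3])[OH:2]`. As drawn, from left to right, this step is an ester pyrolysis (syn elimination of an acid from a carboxylic or carbonic ester).

Which six atoms are they? Walk round the ring with me: H9, C9, C5, O3, C1, O2, and from O2 back to H9.

What do you start from? The reactant is `CC(=O)[CH2:9][C@@H:5]([O:3][C:1](C)=[O:2])c1ccccc1`, an ester of acetic acid. C1 is the ester carbon. It carries a methyl group, a double bond to O2 and a single bond to O3. O3 links C1 to C5. C5 is a stereocentre, drawn with one configuration, and it carries a phenyl group, one hydrogen and C9. C9 is a methylene carbon. One of its two hydrogens is H9, and its remaining neighbour is the carbonyl carbon of an acetyl group, which makes the reactant a ketone as well as an ester.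

What do you end with? There are two molecules. One is `CC(=O)/[CH:9]=[CH:5]\c1ccccc1`, a ketone again, with the acetyl group and the phenyl group drawn cis across a double bond between C9 and C5. The other is `CC(=O)O`, acetic acid.

Now take the bonds one at a time. H9-C9 breaks, and H9-O2 is the new bond, so H9 has passed from carbon to oxygen. C5-O3 breaks, and that is the link between the two product molecules. C9-C5 rises to a double bond. O3-C1 rises to a double bond, and C1-O2 drops to a single bond. Count them up: one bond forms, two break, three change their order.

What has become of the two oxygens? O2 enters as the carbonyl oxygen of the ester and leaves as the hydroxyl oxygen of the acid, bearing H9. O3 enters as the bridge between C1 and C5 and leaves as the carbonyl oxygen of the acid.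

And what stays on the carbons of the new double bond? C5 keeps its phenyl group and its hydrogen, and C9 keeps its acetyl group and its remaining hydrogen.

How far a bond has come means the share that it has made of its change in Wiberg bond order between the path's two ends; energies are electronic, at B3LYP-D3(BJ)/def2-SVP, in the gas phase, counted from the minimum at the reactant end of the path. 34.0 kcal/mol up to the saddle point, +3.3 kcal/mol from end to end of the path. The saddle point has H9-O2 at 1.30 Å (bond order 0.37), H9-C9 at 1.32 Å (bond order 0.46) and C5-O3 at 2.01 Å (bond order 0.35). On the mean the three forming and breaking bonds have come 53% of their way at the saddle point; the 208 steps of its class computed alike show a median of 53%, eight of ten between 50% and 55%: this step lies inside that span. These steps split at their median reaction energy, +8.8 kcal/mol: the less uphill half has its saddle points at a median of 52%, the other half at 53%: within a point of each other: in this class the two halves do not part; this step is of the less uphill half. Three classes, computed alike and ordered by their median reaction energies, each with that median and, behind it, the median of how far the bonds have come at its saddle points: 95 steps of the kind a 1,5-electrocyclisation of a C-vinyl azomethine ylide: -40.9 kcal/mol, 31%; 153 steps of the kind a hetero-Diels-Alder reaction of a heterodiene with an alkene: -28.7 kcal/mol, 36%; this step's own class, 208 steps: +8.8 kcal/mol, 53%. A next step of this step's class has 3 points to allow for around the class's median: eight of ten or more of its steps keep within that.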